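The forecaster could see two structures, the bonds that change, the level, the medium and what was asked. It could see no number of the calculation: no energy, no length, no bond order.

The step as drawn runs `C[N:3]=[N+:6]=[N-:2].c1cc([C:5]#[CH:9])ccn1>>C[n:3]1[n:6][n:2][c:5](-c2ccncc2)[cH:9]1`. The step drawn here, read from left to right, is a 1,3-dipolar cycloaddition of an azide to an alkyne. Partner A is `C[N:3]=[N+:6]=[N-:2]`, which bears N2, N3 and N6, and partner B is `[CH:9]#[C:5]c1ccncc1`, which bears C5 and C9. N3 carries the methyl group, N6 is the middle nitrogen with the formal positive charge, and N2 is the end nitrogen with the formal negative charge. C5 carries the pyridine ring, and C9 carries the terminal hydrogen. Two bonds form, N3-C9 and N2-C5, and they close a ring of five atoms in the product: N3, N6, N2, C5 and C9.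

What should the barrier be? The forecaster reasoned that the frontier orbital gap between a simple alkyl azide and an aryl alkyne would be large. It reasoned that the azide would have to bend hard at N6 on the way up. It expected the ring on C5 to lower the acceptor orbital of the alkyne only somewhat. The forecaster concluded that these costs would give a slow step with a barrier counted from the weak complex of the two partners.

How should the two forming bonds compare? The forecaster expected N2-C5 to be a little longer than N3-C9 because C5 would be the carbon stabilised by conjugation with the ring and the terminal carbon C9 would be easy to reach.

And how should the transition state look? The forecaster reasoned that a strongly exothermic step that also demands azide bending would pass through a central transition state.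

The calculation now takes over, and the next question is the height of the climb. What follows is electronic energy at ωB97M-V/def2-TZVP on geometries from B3LYP-D3(BJ)/def2-SVP in the gas phase, with each barrier counted from the complex of the two partners, wherever nothing else is named. With the saddle point and the minima on both sides kept as optimised at B3LYP-D3(BJ)/def2-SVP, the barrier in electronic energy above the complex of the two partners in the gas phase comes to 19.3 kcal/mol at B3LYP-D3(BJ)/def2-SVP, 20.3 kcal/mol at B3LYP/6-31G(d), 22.2 kcal/mol at M06-2X/6-31G(d), 20.5 kcal/mol at PBE0-D3(BJ)/def2-TZVP and 23.0 kcal/mol at ωB97M-V/def2-TZVP. The blind forecast of 26.0 kcal/mol for the barrier in electronic energy above the complex of the two partners at ωB97M-V/def2-TZVP//B3LYP-D3(BJ)/def2-SVP in the gas phase turned out 3.0 kcal/mol too high. The step as a whole carries a reaction energy that comes to -73.5 kcal/mol between the minima at the two ends of the path, in electronic energy at ωB97M-V/def2-TZVP//B3LYP-D3(BJ)/def2-SVP in the gas phase.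

What does each partner pay to take on its shape at the saddle point? The electronic distortion energy of partner B at B3LYP-D3(BJ)/def2-SVP in the gas phase, 8.7 kcal/mol, is smaller than that of partner A, 16.8 kcal/mol. Against these costs stands an electronic interaction energy of -11.2 kcal/mol between the two distorted partners at the transition state at B3LYP-D3(BJ)/def2-SVP in the gas phase.

Which pair of frontier orbitals lies closer in energy? Partner A has the HOMO of partner A at -7.0 eV at B3LYP-D3(BJ)/def2-SVP and the LUMO of partner A at -0.8 eV at B3LYP-D3(BJ)/def2-SVP. Partner B has the HOMO of partner B at -7.2 eV at B3LYP-D3(BJ)/def2-SVP and the LUMO of partner B at -1.7 eV at B3LYP-D3(BJ)/def2-SVP. The gap from the HOMO of partner A to the LUMO of partner B at B3LYP-D3(BJ)/def2-SVP, 5.4 eV, is smaller than the gap from the HOMO of partner B to the LUMO of partner A at B3LYP-D3(BJ)/def2-SVP, 6.4 eV.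

Now the saddle point itself. The five reacting atoms stand in a ring there. The optimised structure has a single imaginary frequency of 419i cm-1. N3-C9 makes up 47% of the stretching of the two forming bonds in the imaginary mode, and N2-C5 makes up 53% of the stretching of the two forming bonds in the imaginary mode.

Next come the two forming bonds, one at a time. The optimised structure has N3-C9 measuring 2.12 Å at the transition state. The forecast of 2.15 Å for N3-C9 turned out 0.03 Å too long, which counts as a hit. On the side of the carbon that carries the ring, the structure has N2-C5 measuring 2.29 Å. The forecast of 2.25 Å for N2-C5 turned out 0.04 Å too short, which counts as a hit. The ring at the far end has N3-C9 measuring 1.36 Å at the product end of the path and N2-C5 measuring 1.37 Å.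

By bond order is meant the Wiberg bond order in the IAO basis, by charge the IAO charge, at B3LYP-D3(BJ)/def2-SVP. How far have the bonds come at the transition state, then? The calculation finds an N3-C9 bond order of 0.31 at the transition state and an N2-C5 bond order of 0.25. Within the partners the old bonds stand at an N3-N6 bond order of 1.46, an N6-N2 bond order of 2.15 and a C9-C5 bond order of 2.50. N3-C9 has made 24% of its change in bond order, and N2-C5 has made 19% of its change in bond order. The two forming bonds have made 21% of their change in bond order on average. The pair shows a synchronicity of 0.89 at the transition state. N3-C9 and N2-C5 are about equally far along at the transition state. Along the path the bonds change in one stage. As to the place of the saddle point on the path, the blind forecast that the transition state would be central does not hold: the transition state is early.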